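Reading the drawing in `Fc1ccc([C:7]#[N+:5][S-:3])cc1.C[C:1]#[C:9]Br>>C[c:1]1[s:3][n:5][c:7](-c2ccc(F)cc2)[c:9]1Br`: C7 bears a para-fluorophenyl ring, C1 bears a methyl group and C9 bears a bromine atom.

As drawn, from left to right, this step is a 1,3-dipolar cycloaddition of a nitrile sulfide to an alkyne.

The nitrile sulfide `Fc1ccc([C:7]#[N+:5][S-:3])cc1` is a chain of three atoms, C7, N5 and S3: carbon triple-bonded to nitrogen, nitrogen singly bonded to sulfur, with a formal plus charge on N5 and a formal minus charge on S3. The aryl ring hangs on C7, and its fluorine stands para to that attachment. S3 has no neighbour beyond N5, so the chain ends at S3 on one side and at C7 on the other.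

The alkyne `C[C:1]#[C:9]Br` has four heavy atoms: the methyl carbon, C1, C9 and bromine, with C1 and C9 joined by a triple bond. Neither alkyne carbon carries hydrogen, and the two ends differ: methyl on C1, bromine on C9.

Two bonds form, each between one end of the chain and one alkyne carbon. C7-C9 forms, joining the aryl-bearing carbon to the bromine-bearing carbon. S3-C1 forms, joining the sulfur to the methyl-bearing carbon. No bond breaks as drawn, and no atom leaves: every atom of both reactants is still there in the product.

The product `C[c:1]1[s:3][n:5][c:7](-c2ccc(F)cc2)[c:9]1Br` is a neutral isothiazole, a new five-membered ring of S3, N5, C7, C9 and C1, in which C7 keeps the aryl ring, C9 the bromine and C1 the methyl group. In a Kekulé drawing of that ring, C7-N5 is a double bond where the nitrile sulfide has a triple bond. C9-C1 is likewise double there and triple in the alkyne.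

In this class two molecules meet at the saddle point; level, geometries and harmonic frequencies: B3LYP-D3(BJ)/def2-SVP, gas phase; both barriers count from the separated molecules.

Zero-point energy is what a molecule's vibrations keep at absolute zero; a barrier takes in its change from starting point to saddle point.

This reaction's barrier: 8.9 kcal/mol in electronic energy, 9.4 kcal/mol with zero-point energy; the correction is +0.5 kcal/mol.

Four in five of 337 counted reactions of the class show a correction from +0.3 kcal/mol to +0.8 kcal/mol, median +0.5 kcal/mol.

Adding 0.5 kcal/mol to the electronic barrier of each of these reactions gave the one with zero-point energy to within 0.3 kcal/mol in at least four cases in five: the margin to keep.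

Here: 8.9 kcal/mol plus 0.5 kcal/mol makes 9.4 kcal/mol, against 9.4 kcal/mol computed: 0.0 kcal/mol apart, inside the margin.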